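Start with what hangs on the reacting atoms in `C1CC1[C:8]#[N+:1][O-:5].CN(C)/[CH:2]=[CH:3]/C#N>>CN(C)[C@@H:2]1[O:5][N:1]=[C:8](C2CC2)[C@H:3]1C#N`. The left-hand partner is a nitrile oxide: C8 carries a cyclopropyl ring and is triply bonded to N1, and N1 carries O5. As drawn, N1 bears a formal plus charge and O5 a formal minus charge. The other partner is an alkene with a different group at each end. C2 carries the dimethylamino group through its nitrogen, C3 carries the cyano group, and each of these two carbons has one hydrogen. The two groups stand on opposite sides of C3-C2 as drawn.

Now pair up the ends. On the right of the arrow, C8 is bonded to C3 and O5 is bonded to C2. That pairing puts the ring oxygen on the carbon with the dimethylamino group, and it sets the carbon with the cyclopropyl ring next to the carbon with the cyano group. Counting round the product gives O5, N1, C8, C3, C2 and back to O5: a five-membered ring with oxygen and nitrogen side by side. Three of its atoms come from the nitrile oxide and two from the alkene. In the product, C8-N1 is a double bond and C3-C2 is a single bond. N1 and O5 carry no formal charge there. The cyclopropyl ring, the cyano group and the dimethylamino group come through unchanged as drawn. C2 and C3 are stereocentres in the product, each drawn with a defined configuration. At the saddle point, C8, N1, O5, C2 and C3 form a ring of five atoms. How high is the barrier to this step?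

No structure was relaxed in a solvent: each number there rests on single points at the gas-phase geometries and is set against the gas phase; energies are electronic, at B3LYP-D3(BJ)/def2-SVP, the barrier counted from the complex of the two partners; 0.5 kcal/mol or less counts as about the same. The calculation gives this step a barrier of 18.6 kcal/mol in the gas phase. Acetonitrile lowers the barrier by 2.8 kcal/mol in the conductor-like model and lowers it by 2.2 kcal/mol in SMD. Toluene lowers the barrier by 1.5 kcal/mol in the conductor-like model and leaves it unchanged to the tenth of a kcal/mol in SMD: the second counts as about the same as in the gas phase. Of the two solvents in the conductor-like model, acetonitrile gives the lower barrier, by 1.3 kcal/mol. By charge is meant the IAO charge. The labelled atoms are C8, N1 and O5 of the nitrile oxide and C2 and C3 of the alkene; at them C8-C3 and O5-C2 form, while C3-C2 drops to a single bond and C8-N1 drops to a double bond. At the transition state the labelled atoms bear 0.14 e less charge, signs aside, than at the reactant end of the path. Take 100 steps computed alike whose labelled atoms bear over 0.10 e less charge, signs aside, at the transition state: acetonitrile in the conductor-like model lowers the barrier in 31 of them, leaves it about the same in 36 and raises it in 33; this step is among the 31 with the lower barrier; in SMD acetonitrile lowers this step's barrier.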